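`N#Cc1ccc(-c2cn[c:5]([N:6]=[N+:3]=[N-:1])[n:8]c2)cc1`

An azido group sits on C5 of a pyrimidine ring, and both ring neighbours of C5 are nitrogen atoms, one of them N8: `N#Cc1ccc(-c2cn[c:5]([N:6]=[N+:3]=[N-:1])[n:8]c2)cc1>>N#Cc1ccc(-c2cn[c:5]3[n:6][n:3][n:1][n:8]3c2)cc1`. As drawn, from left to right, this step is an azide-tetrazole ring closure. The reactant is an azidopyrimidine. Its azido group is a chain of three nitrogen atoms: N6 is bonded to C5, N3 is the central atom, and N1 is the terminal atom. N3 carries a formal positive charge and N1 a formal negative charge. N8 has two ring neighbours, C5 and a ring carbon bearing one hydrogen. Across the pyrimidine ring from C5 stands the ring carbon that bears a phenyl ring, and this phenyl ring has a cyano group in its para position. The product is a tetrazole fused to the pyrimidine ring, and it carries no formal charges as drawn. Its new ring holds five atoms, four of them nitrogen, and shares one edge with the six-membered ring. The members of the new ring are C5, N6, N3, N1 and N8, and the shared edge runs between C5 and N8. One bond is new on the product side: N8-N1 forms and joins the terminal atom of the azido chain to the ring nitrogen. No bond between two atoms is gone as drawn. C5-N6, drawn as a single bond in the reactant, gains double-bond character in the new ring. N8 is bonded to three atoms in the product: C5, N1 and the ring carbon. All energies are electronic energies in the gas phase; reaction energies are differences between the reactant and the product, each at its lowest located minimum; the geometries come from B3LYP-D3(BJ)/def2-SVP and stay the same at both levels. The reaction energy of this step is 8.0 kcal/mol at B3LYP/def2-SVP, 7.2 kcal/mol at B3LYP-D3(BJ)/def2-SVP: the reaction energy shifts by -0.8 kcal/mol. Within the class, over 401 counted steps, shifts run from -1.2 kcal/mol to -0.3 kcal/mol in eight cases of ten, with a median of -0.8 kcal/mol; this step, one of those counted, lies inside that span. For a further step in this class, its reaction energy at B3LYP/def2-SVP less 0.8 kcal/mol stands for the one at B3LYP-D3(BJ)/def2-SVP, with a margin of 0.5 kcal/mol, that span's farthest reach from its median; what the margin covers is the shift's spread among the counted steps, not the error of either level. Worked on this step, 8.0 kcal/mol less 0.8 kcal/mol makes 7.2 kcal/mol: the value at B3LYP-D3(BJ)/def2-SVP, to the tenth.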